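`[CH:2]#[N+:9][S-:7].C[C:4](C)=[CH:6]C=O>>C[C:4]1(C)[CH:2]=[N:9][S:7][C@@H:6]1C=O` is the formyl member, and `[CH:2]#[N+:9][S-:7].C[C:4](C)=[CH:6]c1ccc(Cl)cc1>>C[C:4]1(C)[CH:2]=[N:9][S:7][C@H:6]1c1ccc(Cl)cc1` is the 4-chlorophenyl member.

The two reactions shown share their class: either one, taken from left to right as drawn, is a 1,3-dipolar cycloaddition of a nitrile sulfide to an alkene.

Same in both: the left-hand side holds the nitrile sulfide, with C2 triple-bonded to N9 and N9 bonded to S7, plus a formal positive charge on N9 and a formal negative charge on S7. Its partner on the left is an alkene with a C4-C6 double bond and two methyl groups on C4. The right-hand side of each reaction is one molecule with a five-membered ring and no formal charges. Going round that ring, the atoms run C2, N9, S7, C6, C4.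

Note for later: two bonds form, C2-C4 and S7-C6, and these are what the right-hand side has that the left-hand side lacks. As drawn, no bond is gone outright. C4-C6 drops to a single bond, and C2-N9, triple on the left, is double on the right.

The one changed group stands on C6. The formyl member has a formyl group there. The 4-chlorophenyl member has a 4-chlorophenyl group there, joined through a ring carbon, with chlorine on the ring carbon opposite. On both sides, then, the group sits directly on an atom whose bonds change: on the left on the alkene carbon C6, on the right on the ring atom C6, bonded to S7 and C4.

Right-hand side less left-hand side, taken between the separate, relaxed molecules of the two sides: that is either member's reaction energy; which member has the lower, that is the more negative, reaction energy is said only for differences above 1.0 kcal/mol; the reaction energies compared are electronic ones, for the gas phase; the structures of reactants and products were optimised once, at B3LYP-D3(BJ)/def2-SVP, and both levels use them.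

The reaction energies at B3LYP-D3(BJ)/def2-SVP are -39.1 kcal/mol (the formyl member) and -43.3 kcal/mol (the 4-chlorophenyl member); the 4-chlorophenyl member's reaction energy is the lower of the two, by 4.2 kcal/mol.

For the reaction energy at ωB97M-V/def2-TZVP the calculation returns -49.1 kcal/mol for the formyl member and -51.3 kcal/mol for the 4-chlorophenyl member; the difference comes to 2.2 kcal/mol, and the lower value belongs to the 4-chlorophenyl member.

On paper, the 4-chlorophenyl member's reaction forwards and the formyl member's backwards add up to an exchange, whose energy is the 4-chlorophenyl member's reaction energy less the formyl member's.

The step from B3LYP-D3(BJ)/def2-SVP to ωB97M-V/def2-TZVP changes the reaction energy of the formyl member by -10.0 kcal/mol and that of the 4-chlorophenyl member by -8.0 kcal/mol: the difference goes from -4.2 kcal/mol to -2.2 kcal/mol, a change of 2.0 kcal/mol.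

For this class the count runs over 1,143 pairs, which draw on 638 reactions: 0.5 kcal/mol is the median size of a difference's change, 7.4 kcal/mol that of a reaction energy's shift; in eight pairs out of ten the change is 1.1 kcal/mol or less; ranking is possible at B3LYP-D3(BJ)/def2-SVP for 887 pairs: at ωB97M-V/def2-TZVP the ranking comes out the same in 804, opposite in none, too close to call in 83; this pair was itself counted for the class.

In the case of one more pair from this class, carry the difference at B3LYP-D3(BJ)/def2-SVP over unchanged; eight times out of ten the difference at ωB97M-V/def2-TZVP lies within 1.1 kcal/mol of that; the ranking is kept in 804 of 887 ranked pairs; for a single reaction energy the median shift is 7.4 kcal/mol: at least twice a difference's 0.5 kcal/mol; the accuracy of either level is not what these counts test.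

The rule, applied to this pair, misses by 2.0 kcal/mol, outside the 1.1 kcal/mol allowed; and the 4-chlorophenyl member keeps the lower reaction energy from B3LYP-D3(BJ)/def2-SVP to ωB97M-V/def2-TZVP.

How often such an estimate holds was counted on some computed cases of the class; for further cases it may hold less often.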